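Two bonds have to be dealt with in `C[C:5]#[C:9][C@H:2](c1ccc(Cl)cc1)[O:3][CH:1]=[CH2:4]>>C[C:5]([CH2:4][CH:1]=[O:3])=[C:9]=[CH:2]c1ccc(Cl)cc1`: C4-C5 forms and O3-C2 breaks. What can the structures tell before any energy is known? On the left, O3 carries a vinyl group, with C1 double-bonded to the methylene end C4. O3 is also joined to C2, which bears a hydrogen, the chlorinated benzene ring and the alkyne C9-C5, with a methyl group on C5. On the right, C1-O3 rises to a double bond and C4-C1 drops to a single bond, which gives an aldehyde. C2-C9 rises to a double bond and C9-C5 goes from triple to double, so C2, C9 and C5 make up an allene. The reacting atoms C4, C1, O3, C2, C9 and C5 form a ring of six atoms at the transition state.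

Several things remain open. How high is the saddle point between these two structures? From which point is that height counted? How much of the number depends on the method chosen? And where does the step lead?

The step drawn here, read from left to right, is a propargyl Claisen-type [3,3]-sigmatropic rearrangement to an allene.

In the computed transition state, the group on the carbon losing its bond to oxygen is pseudo-equatorial: seen along the breaking bond, it lies farther than that carbon's hydrogen from the carbon beyond the oxygen; the pseudo-axial arrangement was not computed, so this barrier is that of the pseudo-equatorial arrangement alone and is not shown to be the reaction's lowest.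

Before any height can be quoted, the terms of the count need stating: unless something else is named, an energy here is an electronic energy at ωB97M-V/def2-TZVP on geometries from B3LYP-D3(BJ)/def2-SVP in the gas phase, and a barrier is counted from the reactant at its lowest located minimum. The saddle point of this step carries a 30.5 kcal/mol barrier in electronic energy above the reactant at its lowest located minimum at ωB97M-V/def2-TZVP//B3LYP-D3(BJ)/def2-SVP in the gas phase.

A sceptic next asks what happens when the zero moves and the saddle point stays untouched. The path has a starting minimum of its own. Measured from there, the same saddle point carries a 29.2 kcal/mol barrier in electronic energy above the minimum at the reactant end of the path at ωB97M-V/def2-TZVP//B3LYP-D3(BJ)/def2-SVP in the gas phase.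

Now the zero stays put and the method is what has to be tested. What does the climb come to when the energy is taken again on the same geometries? With the saddle point and the minima on both sides kept as optimised at B3LYP-D3(BJ)/def2-SVP, the barrier in electronic energy above the reactant at its lowest located minimum in the gas phase comes to 23.7 kcal/mol at B3LYP-D3(BJ)/def2-SVP, 21.7 kcal/mol at B3LYP-D3(BJ)/6-31G(d), 31.9 kcal/mol at M06-2X/6-31G(d), 27.2 kcal/mol at PBE0-D3(BJ)/def2-SVP and 30.5 kcal/mol at ωB97M-V/def2-TZVP.

Each of those numbers stands at some distance from the method that made the geometries, and each distance needs stating on its own. To begin with, in electronic energy in the gas phase, the change from B3LYP-D3(BJ)/def2-SVP to B3LYP-D3(BJ)/6-31G(d)//B3LYP-D3(BJ)/def2-SVP lowers the barrier, counted from the reactant at its lowest located minimum, by 2.0 kcal/mol. Next, in electronic energy in the gas phase, the change from B3LYP-D3(BJ)/def2-SVP to M06-2X/6-31G(d)//B3LYP-D3(BJ)/def2-SVP raises the barrier, counted from the reactant at its lowest located minimum, by 8.2 kcal/mol. Then, in electronic energy in the gas phase, the change from B3LYP-D3(BJ)/def2-SVP to PBE0-D3(BJ)/def2-SVP//B3LYP-D3(BJ)/def2-SVP raises the barrier, counted from the reactant at its lowest located minimum, by 3.5 kcal/mol.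

One question is left: where does the path lead once the saddle point is passed? Its far end is the aldehyde with its allene.

The step has a -25.6 kcal/mol reaction energy in electronic energy between the minima at the two ends of the path at B3LYP-D3(BJ)/def2-SVP in the gas phase.

It also has a -23.0 kcal/mol reaction energy in electronic energy between the minima at the two ends of the path at ωB97M-V/def2-TZVP//B3LYP-D3(BJ)/def2-SVP in the gas phase.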